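Question: which bonds change, and between which labelled atoms, in the reaction `C[N:1]1[C:7](=O)[CH2:8][C@H:9]1C=O>>C[N:1]=[C:7]=O.O=C[CH:9]=[CH2:8]`?

Answer: as drawn, N1 carries a methyl group, C7 carries a carbonyl oxygen, C8 is a methylene carbon with two hydrogens, and C9 carries one hydrogen and a formyl group. As drawn, from left to right, this step is a [2+2] cycloreversion of a beta-lactam to an alkene and an isocyanate.

The reactant `C[N:1]1[C:7](=O)[CH2:8][C@H:9]1C=O` is a four-membered ring of one nitrogen and three carbons. Round the ring, N1 is bonded to C7, C7 to C8, C8 to C9, and C9 back to N1. N1 has three bonds, to the methyl group, to C7 and to C9, and with the carbonyl oxygen on C7 it makes up an amide inside the ring. C8 stands between the carbonyl carbon C7 and C9. C9 is the one stereocentre as drawn, and the formyl group is a substituent of the ring, with its carbon bonded directly to C9.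

Two ring bonds break: C8-C7 breaks and C9-N1 breaks. They lie on opposite sides of the ring and share no atom. The two remaining ring bonds stay in place with a change of order. N1-C7 rises to a double bond. C8-C9 rises to a double bond. One molecule thus becomes two. One product is `C[N:1]=[C:7]=O`, methyl isocyanate, where C7 now bears two double bonds, one to N1 and one to oxygen, and N1 bears the methyl group. The other is `[CH2:8]=[CH:9]C=O`, propenal, where C8 is now a terminal methylene end and C9 bears one hydrogen, the formyl group and the double bond to C8. Propenal has no stereocentre. No bond to hydrogen changes, and the methyl group and the formyl group stay whole.

Both barriers count from the reactant at its lowest located minimum, at B3LYP-D3(BJ)/def2-SVP in the gas phase, with geometries and harmonic frequencies of that level; in this class one molecule passes through the saddle point. Vibrations keep half a quantum each even at absolute zero: the zero-point energy; its change on the way to the saddle point goes into the barrier. In electronic energy 53.9 kcal/mol, with zero-point energy 51.2 kcal/mol: this reaction's correction comes to -2.7 kcal/mol. In the 43 reactions counted for this class the median correction is -3.3 kcal/mol, four in five from -3.5 kcal/mol to -2.5 kcal/mol. Among these reactions a correction of -3.3 kcal/mol brought the electronic barrier to the one with zero-point energy, within a margin of 0.8 kcal/mol, in at least four cases in five. Here: 50.6 kcal/mol with the median correction, 51.2 kcal/mol by the calculation: 0.6 kcal/mol apart, inside the margin.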